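Bonds to sort out in `O=[C:4]=[CH:7]C(F)(F)F.O=[C:9]=[CH:3]C(F)(F)F>>O=[C:4]1[C@@H:7](C(F)(F)F)[C:9](=O)[C@@H:3]1C(F)(F)F`: C7-C9 forms and C4-C3 forms, while C7-C4 drops to a single bond and C3-C9 drops to a single bond. The step drawn here, read from left to right, is a [2+2] cycloaddition of two ketenes to a cyclobutane-1,3-dione. Left side: two copies of one molecule, told apart by their labels alone. One copy has C4 as its central carbon and C7 as its terminal carbon; the other has C9 as its central carbon and C3 as its terminal carbon. Each terminal carbon carries a trifluoromethyl group and one hydrogen, and each central carbon carries the oxygen. Watch the pairing: each new bond joins the terminal carbon of one molecule to the central carbon of the other, C7 to C9 and C3 to C4. Right side: one molecule, built on a four-membered ring of carbon atoms alone. The ring runs C4, C7, C9, C3, which puts the carbonyl carbons C4 and C9 at opposite corners, and C7 and C3, with their trifluoromethyl groups, at the other two. Bond count for my notes: C4 and C9 each go from two bonded atoms to three, C7 and C3 each from three to four. C7 and C3 are stereocentres in the product, and the drawing specifies the configuration at both. Energies, geometries and harmonic frequencies alike come from B3LYP-D3(BJ)/def2-SVP, gas phase; both reaction energies are differences between the separate, relaxed molecules of the two sides, product side less reactant side; the class is one in which two molecules become one. This step has an electronic reaction energy of -23.6 kcal/mol; with zero-point energy it stands at -20.4 kcal/mol: a correction of +3.2 kcal/mol. Every vibration keeps some energy even at absolute zero, its zero-point energy; where two molecules join, part of their translation and rotation turns into new vibrations, which add to the product side's zero-point energy. Across all classes, over 22,029 computed steps in which two molecules become one (none larger than 28 non-hydrogen atoms), the middle one of the corrections is +4.5 kcal/mol; four in five stay between +3.4 kcal/mol and +5.6 kcal/mol; so a step of no known class is estimated by its electronic reaction energy plus 4.5 kcal/mol, with 1.1 kcal/mol as the margin. That count is mostly of cycloadditions, though, and a whole class of any kind can lie outside its margin. Among 52 counted steps of this class the median correction is +3.4 kcal/mol; +3.2 kcal/mol to +3.7 kcal/mol holds four in five; this step lies at the lower end of that range. To estimate the reaction energy with zero-point energy of a further step of this class, add 3.4 kcal/mol to its electronic reaction energy and allow 0.3 kcal/mol, as far as that range reaches from the median; it is the correction's spread that the margin measures: how accurate the reaction energy is at this level is another matter. Worked on this step, the rule by the count of molecules gives -19.1 kcal/mol; computed: -20.4 kcal/mol; 1.3 kcal/mol apart, outside the count's margin of 1.1 kcal/mol. With the class known, -23.6 kcal/mol plus 3.4 kcal/mol comes to -20.2 kcal/mol, which leaves 0.2 kcal/mol to the computed -20.4 kcal/mol, inside the class's margin of 0.3 kcal/mol; on this step the class's rule is the closer of the two.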